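`C=[CH2:5].[H]/N=[CH:2]\[N:4](N)O`

Of C2-H5, N4-C5, C5-H5 and N4-C2, which have to be made and which broken in `C=[CH2:5].[H]/N=[CH:2]\[N:4](N)O>>N=[CH2:2].C=[CH:5][N:4](N)O`? The bonds that change in this step: a carbon-hydrogen bond forms, a carbon-nitrogen bond forms, a carbon-hydrogen bond breaks and a carbon-nitrogen bond breaks; the members of its class, steps that start from two molecules, drawn from a public data set and recomputed here, share this pattern. Membership goes by the changing bonds and by which of them share an atom, not by what else the molecules bear; the largest member has 9 non-hydrogen atoms.

Now read the two molecules as you see them drawn. What is `C=[CH2:5]`? It is ethene, two carbons joined by a double bond, and C5 is one of them, with H5 and another hydrogen on it. And what is `[H]/N=[CH:2]\[N:4](N)O`? Its centre is C2, which carries one hydrogen, a double bond to an imine nitrogen with a hydrogen of its own, and a single bond to N4. N4 carries an amino group and a hydroxy group and has no hydrogen on it.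

Which atoms trade partners? C5 gives up H5 to C2, and C2 gives up N4 to C5. At the saddle point C2, H5, C5 and N4 make up a ring of four atoms. What do you have at the end? C2-H5 is a new bond, and C2 now bears two hydrogens beside its double bond to nitrogen: that is methanimine, `C=N`. N4-C5 is a new bond as well, and C5 now bears N4 and one hydrogen beside its double bond to the methylene carbon, in `C=CN(N)O`.

Counted from the separated molecules: electronic energies, gas phase, geometries from B3LYP-D3(BJ)/def2-SVP throughout. Between M06-2X/def2-TZVP and ωB97M-V/def2-TZVP this step's barrier moves by +2.6 kcal/mol: from 83.6 kcal/mol to 86.2 kcal/mol. Over 60 steps of the class, computed alike, that change has a median of +1.0 kcal/mol; its middle eight tenths run from -0.5 kcal/mol to +1.5 kcal/mol: this step lies over the upper end of that span. The class moves by +1.0 kcal/mol in the median, by less than its allowance; on a single step the median may help or not; the barrier at ωB97M-V/def2-TZVP of a next step computed alike is estimated by its barrier at M06-2X/def2-TZVP with the class's median added, give or take 1.5 kcal/mol: the sum lay that near in eight of ten or more of the steps counted. If nothing is added, this step's barrier at M06-2X/def2-TZVP is 2.6 kcal/mol off the one at ωB97M-V/def2-TZVP; adding the median gives 84.6 kcal/mol and leaves 1.6 kcal/mol: outside the allowance. This step is itself among the 60 steps counted.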